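The reactant `O=[S:2]1(=O)[CH2:7][CH:8]=[C:3](c2ccc(Cl)cc2)[CH2:9]1` is a five-membered ring that holds one sulfur atom and four carbon atoms. S2 carries two oxo groups and is bonded to the methylene carbons C7 and C9. C7 is joined to C8, which bears one hydrogen and is double-bonded to C3. C3 carries a para-chlorophenyl ring and is joined to C9, which closes the ring. The products are sulfur dioxide, `O=[S:2]=O`, and the diene `[CH2:7]=[CH:8][C:3](=[CH2:9])c1ccc(Cl)cc1`. Two bonds break, C7-S2 and C9-S2. C7-C8 rises to a double bond, C3-C9 rises to a double bond, and C8-C3 drops to a single bond.

From these structures one would expect both carbon-sulfur bonds to break within a single transition state, on a path that should run in one stage. The forecaster reasoned that the ring atoms would move in concert and that no intermediate would be needed. The forecaster argued that the aryl ring at C3 would make the two carbon-sulfur bonds inequivalent. Stretching C7-S2 should leave an allyl-like unit over C7, C8 and C3, with the aryl ring at a terminus where it should stabilise best. Stretching C9-S2 instead would put the aryl ring on the central carbon of such a unit, where it should help much less. C7-S2 was therefore expected to lengthen ahead of C9-S2. The forecaster judged that the height of the barrier would come from the two bonds to sulfur that must break, set against the gain of one extra pi bond and the stable sulfur dioxide molecule. The forecaster expected an uphill electronic profile and a transition state that would keep considerable carbon-sulfur bonding; it concluded that the transition state would be central.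

Now to the calculation. What follows is electronic energy at B3LYP-D3(BJ)/def2-SVP in the gas phase wherever nothing else is named, with each barrier counted from the minimum at the reactant end of the path. Bond orders are Wiberg bond orders in the IAO basis.

Where on the path does the transition state lie? The transition state comes at 49% of the stretch of the path in which the bonds change. At the top of the climb, the atoms to inspect are S2, C7 and C9. 49% into the stretch of the path in which the bonds change, the electronic energy at B3LYP-D3(BJ)/def2-SVP in the gas phase stands at 20.0 kcal/mol above the minimum at the reactant end of the path; C7-S2 is 2.44 Å long (bond order 0.28), C9-S2 is 2.16 Å long (0.44). For the step as a whole, the calculation gives a 20.0 kcal/mol barrier in electronic energy above the minimum at the reactant end of the path at B3LYP-D3(BJ)/def2-SVP in the gas phase. Beside it stands a 33.8 kcal/mol barrier in electronic energy above the minimum at the reactant end of the path at ωB97M-V/def2-TZVP//B3LYP-D3(BJ)/def2-SVP in the gas phase. On the height of the step, the blind forecast of 36.0 kcal/mol for the barrier in electronic energy above the minimum at the reactant end of the path at B3LYP-D3(BJ)/def2-SVP in the gas phase came out 16.0 kcal/mol too high. The blind forecast that the transition state would be central holds: judged by how far the bond changes have come, the transition state is central.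

Next comes the product side of the summit, where the same distances and bond orders are the ones to read again. 97% into the stretch of the path in which the bonds change, the electronic energy at B3LYP-D3(BJ)/def2-SVP in the gas phase stands at 9.5 kcal/mol above the minimum at the reactant end of the path; C7-S2 is 2.94 Å long (bond order 0.04), C9-S2 is 2.67 Å long (0.10).

What remains is how the two carbon-sulfur bonds compare with each other. Taken bond by bond, C7-S2 is half changed at 40% of the stretch of the path in which the bonds change, and C9-S2 is half changed at 53% of that stretch. At the transition state, C9-S2 is less advanced than C7-S2. Concerning the sequence, the blind forecast that C7-S2 would change before C9-S2 along the path has the numbers leaning in its favour: they put C7-S2 ahead, though not by enough on every measure for a firm call. The last question is the shape of the whole path. The forecast that the path would run in one stage holds: along the path the bonds change in one stage.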